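Seeing `CC(C)[NH+:8]([O-:3])[CH:4](C)C` drawn beside `CC(C)[NH:8][O:3][CH:4](C)C`, the forecaster thought at once of a shift between neighbours: a carbon leaves the positively charged nitrogen and lands on the negatively charged oxygen next door. The drawn structures say as much. N8 bears two isopropyl groups, one hydrogen and the oxide oxygen O3. One of the isopropyl groups is attached through C4. In the product the link C4-N8 is broken and the new bond C4-O3 has formed, while N8 and O3 stay joined and the formal charges are gone.

The forecaster pictured C4 bridging the nitrogen-oxygen bond at the transition state, tied partly to both heteroatoms at once. It reasoned that a shift of this kind should be electronically disfavoured, since the migrating carbon would have to keep two partial bonds to adjacent atoms while the bond between those atoms stays whole. The forecaster argued that this should make the climb costly even for a step that it expected to release energy on going from a charge-separated reactant to a neutral product. Against that, the forecaster reasoned that the two methyl groups on C4 would lend it some cationic character in the bridged arrangement and should ease the shift. The second isopropyl group was thought to be a spectator. Weighing these points, the forecaster guessed its barrier.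

On geometry, the forecaster expected the breaking carbon-nitrogen bond to be stretched past a normal single bond but still partly intact. It expected the forming carbon-oxygen contact to be the slightly shorter of the two. With C4 straddling the nitrogen-oxygen bond almost evenly, the forecaster concluded that the transition state would be central.

Now to the optimised structures. In the calculation the path runs in one stage, and the saddle point carries a single imaginary frequency of 799i cm-1. The breaking bond starts as C4-N8 measuring 1.54 Å at the reactant end of the path. At the saddle point the geometry has C4-N8 measuring 1.86 Å at the transition state. For this bond, the forecast of 2.10 Å for C4-N8 came out 0.24 Å too long. The forming bond appears as C4-O3 measuring 1.95 Å, on its way to C4-O3 measuring 1.43 Å at the product end of the path. The blind forecast of 2.00 Å for C4-O3 at the transition state came out 0.05 Å too long, which counts as a hit. The guess that the forming contact would be the shorter of the two did not hold, though: at the saddle point C4-O3 is longer than C4-N8.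

How far have the two bonds come in electronic terms? A word on definitions: the bond orders are of Wiberg's kind, in the IAO basis and the charges are IAO charges, at B3LYP-D3(BJ)/def2-SVP. The bridging carbon has a bond order of 0.45 for C4-N8 at the transition state and a bond order of 0.35 for C4-O3. Counted as progress, C4-N8 has made 50% of its change in bond order, and C4-O3 has made 32% of its change in bond order. Across the pair, on average the two forming and breaking bonds stand at 41% of their change in bond order. As to where the saddle point lies along the path, the blind forecast that the transition state would be central holds: the saddle point is central.

The charges can be followed atom by atom. C4 goes from a charge of -0.01 e on C4 at the reactant end of the path to a charge of 0.16 e on C4 at the transition state. N8 goes from a charge of 0.16 e on N8 at the reactant end of the path to a charge of -0.10 e on N8 at the transition state. O3 goes from a charge of -0.71 e on O3 at the reactant end of the path to a charge of -0.62 e on O3 at the transition state.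

That leaves the energies, with this convention: barriers are counted from the minimum at the reactant end of the path; unless something else is named they are given in electronic energy, in the gas phase, at ωB97M-V/def2-TZVP//B3LYP-D3(BJ)/def2-SVP. From end to end the rearrangement comes with a reaction energy of -17.7 kcal/mol in electronic energy between the minima at the two ends of the path at ωB97M-V/def2-TZVP//B3LYP-D3(BJ)/def2-SVP in the gas phase. The climb to the bridged structure comes out as a 56.0 kcal/mol barrier in electronic energy above the minimum at the reactant end of the path at ωB97M-V/def2-TZVP//B3LYP-D3(BJ)/def2-SVP in the gas phase. On that height, the blind forecast of 40.0 kcal/mol for the barrier in electronic energy above the minimum at the reactant end of the path at ωB97M-V/def2-TZVP//B3LYP-D3(BJ)/def2-SVP in the gas phase came out 16.0 kcal/mol too low.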